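`O=[C:6]1[CH:9]=[C:4](c2ccccc2)[C@H:8]1c1cccnc1`

A phenyl group sits on the ring alkene carbon C4 and a pyridyl ring on the saturated ring carbon C8 of this four-membered ketone: `O=[C:6]1[CH:9]=[C:4](c2ccccc2)[C@H:8]1c1cccnc1>>O=[C:6]=[CH:9]/[C:4](c1ccccc1)=[CH:8]\c1cccnc1`. The carbonyl carbon C6 is bonded to C8 on one side and to the alkene carbon C9 on the other. C9 carries one hydrogen, and C8 carries one hydrogen beside its pyridyl ring. The step drawn here, read from left to right, is an electrocyclic ring opening of a cyclobutenone to a vinylketene. Reading the two sides against each other, C6-C8 breaks, C9-C4 drops to a single bond, and C4-C8 and C6-C9 each rise to a double bond. C6 keeps its oxygen and becomes the central carbon of the ketene. The chain on the right runs from that ketene through C9 and C4 to C8, with the phenyl group still on C4 and the pyridyl ring still on C8.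

How hard should that opening be, and which side should it favour? From the structures one would expect the ring to have to twist and lose partial bonding before any conjugation comes back. The forecaster expected the pyridyl ring on C8 to ease the opening because the radical or charged character developing there would spread into that ring. Opening the four-membered ring should release energy, and trading a carbonyl plus an alkene for a ketene should largely cancel that gain. The forecaster reasoned that conjugation of both aryl rings in the open form would tip the balance toward that form. The forecaster concluded that the open form would end up below the ring in energy.

Unless something else is named, an energy here is an electronic energy at ωB97M-V/def2-TZVP on geometries from B3LYP-D3(BJ)/def2-SVP in the gas phase, and a barrier is counted from the minimum at the reactant end of the path. The calculation finds a barrier in electronic energy above the minimum at the reactant end of the path at ωB97M-V/def2-TZVP//B3LYP-D3(BJ)/def2-SVP in the gas phase that comes to 28.4 kcal/mol. Concerning the height of the climb, the blind forecast of 26.0 kcal/mol for the barrier in electronic energy above the minimum at the reactant end of the path at ωB97M-V/def2-TZVP//B3LYP-D3(BJ)/def2-SVP in the gas phase lies 2.4 kcal/mol under the calculated value.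

That figure is the bare electronic energy, and the same saddle point can be quoted in other kinds of energy. Every molecule keeps some vibrational energy even when it is as cold as it can get. With that included, the step has a barrier in electronic energy with zero-point energy above the minimum at the reactant end of the path at ωB97M-V/def2-TZVP//B3LYP-D3(BJ)/def2-SVP in the gas phase that comes to 26.6 kcal/mol. As enthalpy, the same step shows a barrier in enthalpy above the minimum at the reactant end of the path at ωB97M-V/def2-TZVP//B3LYP-D3(BJ)/def2-SVP in the gas phase that comes to 26.7 kcal/mol. Free energy comes next, with a barrier in free energy (harmonic, 1 atm) above the minimum at the reactant end of the path at ωB97M-V/def2-TZVP//B3LYP-D3(BJ)/def2-SVP in the gas phase that comes to 26.9 kcal/mol. The low modes treated after Grimme give a barrier in free energy (low modes after Grimme, 1 atm) above the minimum at the reactant end of the path at ωB97M-V/def2-TZVP//B3LYP-D3(BJ)/def2-SVP in the gas phase that comes to 26.7 kcal/mol. Last comes the standard state. The harmonic treatment there comes with a barrier in free energy (harmonic, 1 M) above the minimum at the reactant end of the path at ωB97M-V/def2-TZVP//B3LYP-D3(BJ)/def2-SVP in the gas phase that comes to 26.9 kcal/mol. The Grimme treatment there comes with a barrier in free energy (low modes after Grimme, 1 M) above the minimum at the reactant end of the path at ωB97M-V/def2-TZVP//B3LYP-D3(BJ)/def2-SVP in the gas phase that comes to 26.7 kcal/mol.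

The kind of energy is one choice, and the method is another. Keeping the same structures and changing the method, on the geometries optimised at B3LYP-D3(BJ)/def2-SVP, the saddle point's and those of the minima on both sides, the barrier in electronic energy above the minimum at the reactant end of the path in the gas phase comes to 24.5 kcal/mol at B3LYP-D3(BJ)/def2-SVP, 24.9 kcal/mol at B3LYP-D3(BJ)/6-31G(d), 29.7 kcal/mol at ωB97X-D/6-311+G(d,p) and 28.4 kcal/mol at ωB97M-V/def2-TZVP. Take the two comparisons in turn. Set against B3LYP-D3(BJ)/def2-SVP, B3LYP-D3(BJ)/6-31G(d)//B3LYP-D3(BJ)/def2-SVP moves the barrier, counted from the minimum at the reactant end of the path, by 0.4 kcal/mol, which counts as about the same, both in electronic energy in the gas phase. Then, set against B3LYP-D3(BJ)/def2-SVP, ωB97X-D/6-311+G(d,p)//B3LYP-D3(BJ)/def2-SVP raises the barrier, counted from the minimum at the reactant end of the path, by 5.2 kcal/mol, both in electronic energy in the gas phase.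

The last question is where the step leads, and how the open form stands against the ring. The step has a reaction energy in electronic energy between the minima at the two ends of the path at ωB97M-V/def2-TZVP//B3LYP-D3(BJ)/def2-SVP in the gas phase that comes to 2.1 kcal/mol. The step also has a reaction energy in electronic energy between the minima at the two ends of the path at B3LYP-D3(BJ)/def2-SVP in the gas phase that comes to 0.3 kcal/mol. The blind forecast of -4.0 kcal/mol for the reaction energy in electronic energy between the minima at the two ends of the path at ωB97M-V/def2-TZVP//B3LYP-D3(BJ)/def2-SVP in the gas phase lies 6.1 kcal/mol under the calculated value.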